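`CC[C:4]#[N+:9][CH2-:5].C[C:3](C)=[CH:7]C(=O)C(F)(F)F>>CC[C:4]1=[N:9][CH2:5][C:3](C)(C)[C@@H:7]1C(=O)C(F)(F)F`

`CC[C:4]#[N+:9][CH2-:5].C[C:3](C)=[CH:7]C(F)F>>CC[C:4]1=[N:9][CH2:5][C:3](C)(C)[C@H:7]1C(F)F`

The two reactions shown share their class: either one, taken from left to right as drawn, is a 1,3-dipolar cycloaddition of a nitrile ylide to an alkene.

Both reactions, the trifluoroacetyl member and the difluoromethyl member, start from the same nitrile ylide: a methylene end C5 is joined to N9, N9 is triple-bonded to C4, and C4 bears an ethyl group. N9 carries a positive formal charge and C5 a negative one. The alkene on the left-hand side has, in both members, C3 with two methyl groups, double-bonded to C7, which bears one hydrogen and the group that varies. The right-hand side of each reaction is a single uncharged molecule with a five-membered ring of C4, N9, C5, C3 and C7. Two bonds form, the same two in both members: C4-C7 and C5-C3. C7-C3 drops to a single bond, and the carbon-nitrogen triple bond of the ylide appears on the right-hand side as a ring double bond.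

The one changed group stands on C7. In the trifluoroacetyl member, the atom bonded to C7 is a carbonyl carbon bearing the oxygen and a trifluoromethyl group; in the difluoromethyl member, it is a carbon bearing two fluorine atoms and one hydrogen. On the left-hand side, the group sits on an alkene carbon. On the right-hand side, it sits on a ring carbon bonded to both C3 and C4. C7 is an atom whose bonds change, so on both sides the group stands directly on such an atom.

Lower means more negative or less positive, and a lower member is named only where the two differ by more than 1.0 kcal/mol; a reaction energy is, for both members, the difference between the separate, relaxed molecules of the two sides, left-hand side subtracted from right-hand side; the four reaction energies are electronic energies, computed for the gas phase; at neither level is a structure relaxed again: reactants and products stand as optimised at B3LYP-D3(BJ)/def2-SVP.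

At B3LYP/def2-SVP the reaction energy of the trifluoroacetyl member is -55.2 kcal/mol and that of the difluoromethyl member -63.2 kcal/mol: a difference of 8.0 kcal/mol, and the difluoromethyl member lies lower.

Taken at B3LYP-D3(BJ)/def2-SVP, the reaction energy is -65.3 kcal/mol in the trifluoroacetyl member's case and -72.4 kcal/mol in the difluoromethyl member's; the difluoromethyl member's reaction energy is the lower of the two, by 7.1 kcal/mol.

The difference, the difluoromethyl member's reaction energy less the trifluoroacetyl member's, is itself a reaction energy: that of a formal exchange, the difluoromethyl member's reaction run forwards and the trifluoroacetyl member's run backwards.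

From B3LYP/def2-SVP to B3LYP-D3(BJ)/def2-SVP, -10.1 kcal/mol is the shift of the trifluoroacetyl member's reaction energy and -9.2 kcal/mol that of the difluoromethyl member's; that takes the difference from -8.0 kcal/mol to -7.1 kcal/mol: a change of 0.9 kcal/mol.

Within the class (328 counted pairs from 315 reactions), a pair's difference changes by a median of 0.7 kcal/mol, against 7.4 kcal/mol for a reaction energy alone, both as sizes; in eight pairs out of ten the change is 1.3 kcal/mol or less; of 192 pairs with a lower member at B3LYP/def2-SVP, that member is still the lower at B3LYP-D3(BJ)/def2-SVP in 170, the other one in 2, and the call is too close in 20; this pair is one of the pairs counted for the class.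

Given a further pair from this class, carry the difference at B3LYP/def2-SVP over unchanged; eight times out of ten the difference at B3LYP-D3(BJ)/def2-SVP lies within 1.3 kcal/mol of that; in 170 of the 192 ranked pairs the lower member stays the same; for a single reaction energy the median shift is 7.4 kcal/mol: at least twice a difference's 0.7 kcal/mol; whether either level is right in itself, these counts do not say.

This pair's own difference changes by 0.9 kcal/mol between the two settings, within the rule's 1.3 kcal/mol; at B3LYP/def2-SVP as at B3LYP-D3(BJ)/def2-SVP, the lower reaction energy belongs to the difluoromethyl member.

How often such an estimate holds was counted on some computed cases of the class; for further cases it may hold less often.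

The reaction energies are better taken from ωB97M-V/def2-TZVP, which on the same geometries gives -72.8 kcal/mol for the trifluoroacetyl member and -78.4 kcal/mol for the difluoromethyl member.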